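The step as drawn is `COC(=O)[C@]1(C)C[C@@H](C#N)[C@H](c2ccc(Cl)cc2)[N@@H+:2]1[C@@:11](Oc1ccccc1)(OC(C)(C)C)[O-:1].[nH:5]1cccc[c:8]1=[O:7]>>C(C)(C)(C)O[C@@:11]([OH:1])([N:2]1[C@@H](c2ccc(cc2)Cl)[C@H](C#N)C[C@]1(C(OC)=O)C)Oc1ccccc1.[OH:7][c:8]1[n:5]cccc1`. In the substrate, C11 carries O1 with its formal negative charge, a phenoxy group, a tert-butoxy group and the ring nitrogen N2. N2 bears H2 and the formal positive charge, and it belongs to a five-membered ring. One ring neighbour of N2 carries the ester and methyl groups, and the other carries a chlorophenyl group. The cyano group stands on the next ring carbon beyond the aryl-bearing one. In the pyridone, N5 bears H5, and its neighbour C8 carries the carbonyl oxygen O7. Two bonds must form, O1-H5 and H2-O7, and two must break, N2-H2 and N5-H5.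

In kind, the step is a proton relay via 2-pyridone that turns a zwitterionic tetrahedral adduct into the neutral form.

The forecaster reasoned that the two charges of the substrate would be poorly stabilised, and it expected neutralising them to be strongly downhill. It pictured H5 as strongly pulled towards O1 in the reactants and expected both features to bring the barrier down. The forecaster reasoned that O1 should pull H5 first since O7 should become a good base only as N5 lost its proton. It expected N2-H2 to be stretched less than N5-H5 but clearly beyond a normal length since the acidic N2 centre should respond to the growing basicity of O7.

How far do the two breaking bonds stretch? The reactants have N2-H2 of length 1.04 Å at the start of the path and an N5-H5 distance of 1.04 Å at the start of the path. In the optimised saddle point, N2-H2 at the saddle, 1.12 Å, is shorter than N5-H5, 1.37 Å. For N2-H2, the blind forecast of 1.18 Å for N2-H2 at the saddle point ended up 0.06 Å too long. The forecast of 1.30 Å for N5-H5 came out 0.07 Å too short.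

The forming bonds come next. H2-O7 in the transition structure, 1.45 Å, is longer than O1-H5, 1.14 Å. For comparison, the products have O1-H5 of length 1.00 Å at the end of the path and an H2-O7 distance of 0.99 Å at the product end of the path.

The Wiberg bond orders come from GFN2-xTB. For the forming bonds, the saddle point has a bond order of 0.52 for O1-H5 in the transition structure and a bond order of 0.22 for H2-O7. For the breaking bonds, it has a bond order of 0.67 for N2-H2 and a bond order of 0.34 for N5-H5. Around C11, the calculation assigns a bond order of 1.14 for C11-O1 and a bond order of 0.81 for N2-C11. In the pyridone ring, it assigns a bond order of 1.36 for O7-C8.

How high is the climb to this structure?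

A neural network potential named OrbMol v2 supplied both energies and geometries.

The scale is gas-phase electronic energy, from the minimum at the start of the path, unless noted; at the reactant end the molecules lie together as one complex. The step comes out with a 6.7 kcal/mol barrier. The blind forecast of 3.5 kcal/mol for the barrier came out 3.2 kcal/mol too low. The balance of the step is a reaction energy of -1.3 kcal/mol between the path's two minima, with the products together as one complex. At this level, and between these minima, the step is less downhill than the forecaster expected. The path started from one starting conformer. The potential was trained to match ωB97M-V with def2-TZVPD. The energy of the saddle point was lowered by three tenths of a kcal/mol, a correction fitted to DFT on steps of this kind.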